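The forecaster saw the drawn reaction and the bonds that change: `C(CC[N:1]([C@H]1[C@H](O)[C@H]([C@]2(CCC=CCO2)[C@H](C1)N)O)CC(C)(CC=C)C)[CH2:2][Br:3]>>[CH2:2]1CCC[N+:1]1(CC(C)(C)CC=C)[C@H]1[C@H](O)[C@H]([C@]2([C@@H](N)C1)OCC=CCC2)O.[Br-:3]`. It saw no computed energy and no computed length.

What happens here is a ring closure in which an amine drives out bromide from its own chain. In the reactant N1 bears three carbon substituents, and a chain of three carbons links it to C2, which carries Br3. N1-C2 forms and C2-Br3 breaks. The rest of the molecule holds two hydroxyl groups and a primary amine group. The product has a five-membered ring around a positively charged nitrogen, and bromide stands apart as an anion.

How high should the barrier be? The forecaster reasoned that turning a neutral molecule into a contact ion pair would be costly in the gas phase. It reasoned that attraction between the developing ammonium centre and the departing bromide would have to pay for much of that charge separation. The forecaster thought that the five-membered closure would help. It also reasoned that three alkyl-type substituents would make the nitrogen a good nucleophile. A weak contact between the departing bromide and a hydroxyl hydrogen could lower the barrier further, though folding the chain for it would cost something. From this balance the forecaster inferred one figure for the barrier.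

What should the two changing bonds look like at the saddle point? The forecaster expected a late transition state in the gas phase, with the bromine pulled well away from C2. It expected the nitrogen to stand fairly close to C2. The forecaster thought that the tether would bend the attack a little, and that this might push the forming bond slightly longer.

Now the calculation. The origin of both energies and geometries is OrbMol v2 (a neural network potential). Barriers count from the reactant-side minimum, in gas-phase electronic energy.

How high does the barrier lie? The computation finds a 28.2 kcal/mol barrier. The blind guess of 22.0 kcal/mol for the barrier lies 6.2 kcal/mol under the calculated value. For the step as a whole, the computed figure is a 5.2 kcal/mol reaction energy, between the minima at either end, the products staying together as an ion pair. One starting conformer underlies the barrier.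

How far have the two bonds changed? The bond orders are Wiberg's, by GFN2-xTB. The computed structure has a bond order of 0.36 for N1-C2 in the transition structure and a bond order of 0.51 for C2-Br3.

Next come the lengths, with the bond that breaks. Here the computed structures show C2-Br3 measuring 1.95 Å at the reactant end and C2-Br3 at 2.55 Å at the saddle. The guess of 2.60 Å for C2-Br3 is 0.05 Å longer than the calculated value.

The other bond remains. For it the calculation returns N1-C2 measuring 1.54 Å at the path's product end and N1-C2 at 2.03 Å in the transition state. The guess of 2.05 Å for N1-C2 is 0.02 Å longer than the calculated value. The potential approximates ωB97M-V/def2-TZVPD. The reaction energy is uphill only because nothing solvates the ions in the gas phase: in a polar solvent such a ring closure runs downhill, to the ammonium salt.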